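A carbonyl group, a methyl group and a nitrophenyl ring sit on or next to the reacting atoms of `C[C@@H:9]1[C:3](=[O:7])[CH2:4][CH:5]=[C:1]1c1cccc([N+](=O)[O-])c1>>C/[CH:9]=[C:1](\c1cccc([N+](=O)[O-])c1)[CH:5]=[CH2:4].[C-:3]#[O+:7]`. The step drawn here, read from left to right, is a cheletropic loss of carbon monoxide from a cyclic ketone to a diene.

What is the ring of the reactant `C[C@@H:9]1[C:3](=[O:7])[CH2:4][CH:5]=[C:1]1c1cccc([N+](=O)[O-])c1`? It is a five-membered ring of carbon atoms, running C9, C3, C4, C5 and C1 and closing back to C9. It holds one ketone carbon and one carbon-carbon double bond.

Where does each group stand? C3 is the ketone carbon: it carries O7 and is bonded to C9 and C4. C9 bears the methyl group and one hydrogen, and it is a stereocentre. C4 is a methylene carbon. C5 bears one hydrogen and is joined to C1 by the double bond of the ring. C1 bears the phenyl ring, whose nitro group stands meta to C1.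

Which parts stay as drawn? The methyl group, the phenyl ring and the nitro group appear unchanged on both sides of the arrow.

Which bonds break? C9-C3 breaks and C4-C3 breaks. These are the two ring bonds of the ketone carbon, and C3 departs with O7 as carbon monoxide, `[C-:3]#[O+:7]`. In that molecule, C3-O7 is drawn as a triple bond.

What is new in the organic product? The ring is gone, and the four remaining ring carbons form the open-chain diene `[CH2:4]=[CH:5]/[C:1](=[CH:9]/C)c1cccc([N+](=O)[O-])c1`. C9-C1 rises to a double bond, C5-C4 rises to a double bond, and C1-C5 drops to a single bond. C4 is now a methylene end.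

Counted from the reactant at its lowest located minimum: electronic energies, gas phase, geometries from B3LYP-D3(BJ)/def2-SVP throughout.

At B3LYP/def2-SVP this step's barrier is 54.5 kcal/mol, at B3LYP-D3(BJ)/def2-SVP 53.4 kcal/mol: a move by -1.1 kcal/mol. Of its class 378 steps are computed alike: for them that move has a median of -1.1 kcal/mol, and eight of ten lie between -1.8 kcal/mol and -0.6 kcal/mol: this step lies inside that span. In eight of ten or more of these steps the class's median, added to the barrier at B3LYP/def2-SVP, gave the barrier at B3LYP-D3(BJ)/def2-SVP to within 0.7 kcal/mol: on a next step of the class computed alike allow for that much. Tried on this step: 53.4 kcal/mol expected, 53.4 kcal/mol found at B3LYP-D3(BJ)/def2-SVP: off by 0.0 kcal/mol, inside the allowance.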